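`CC(C)(C)[C:1]([SiH:4](C)C)=[O:6]>>CC(C)(C)[C:1][O:6][SiH:4](C)C`

`C[SiH:4](C)[C:1](c1ccncc1)=[O:6]>>C[SiH:4](C)[O:6][C:1]c1ccncc1`

Taken from left to right as drawn, the one reaction is a 1,2-shift of silicon from carbon to oxygen in an acylsilane and so is the other.

Both reactions share one reacting core of three atoms, C1, O6 and Si4, and in both the silicon carries two methyl groups and one hydrogen. On the left-hand side of each, in the tert-butyl member as in the 4-pyridyl member, stands an acylsilane: C1 is doubly bonded to O6 and singly bonded to Si4, and O6 has C1 as its sole neighbour. On the right-hand side of each stands a single molecule with the chain C1, O6, Si4, in which C1 has two bonds, one to O6 and one to its group. Si4-O6 is the new bond of the right-hand side. Si4-C1 is lost. C1-O6 drops to a single bond. The one group that is changed is the substituent on C1: a tert-butyl group in the tert-butyl member, a 4-pyridyl group in the 4-pyridyl member. On both sides this group sits directly on C1, an atom whose bonds change, attached through its quaternary carbon in the tert-butyl member and through the ring carbon opposite the nitrogen in the 4-pyridyl member.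

Gas phase and electronic energy are common to the four reaction energies; for both members the reaction energy is taken between the reactant and the product, each at its lowest located minimum, right-hand side less left-hand side; two reaction energies within 1.0 kcal/mol of each other are too close to call; otherwise the more negative one is named as the lower; the same structures, those optimised at B3LYP-D3(BJ)/def2-SVP, are used at both levels.

At B3LYP/def2-SVP, 30.1 kcal/mol is computed as the reaction energy of the tert-butyl member, 28.9 kcal/mol as that of the 4-pyridyl member; the difference comes to 1.2 kcal/mol, and the lower value belongs to the 4-pyridyl member.

The tert-butyl member has a reaction energy of 32.6 kcal/mol at B3LYP-D3(BJ)/def2-SVP, the 4-pyridyl member one of 31.2 kcal/mol; the two differ by 1.4 kcal/mol, with the 4-pyridyl member the lower.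

On paper, the 4-pyridyl member's reaction forwards and the tert-butyl member's backwards add up to an exchange, whose energy is the 4-pyridyl member's reaction energy less the tert-butyl member's.

The tert-butyl member's reaction energy shifts by +2.5 kcal/mol between B3LYP/def2-SVP and B3LYP-D3(BJ)/def2-SVP; the 4-pyridyl member's shifts by +2.3 kcal/mol; the difference between the two changes by 0.2 kcal/mol, from -1.2 kcal/mol to -1.4 kcal/mol.

In this class, where 98 pairs of 80 reactions are counted, the median sizes are 2.1 kcal/mol for the shift of a reaction energy and 0.3 kcal/mol for the change of a difference; in eight pairs out of ten the change stays at 0.5 kcal/mol or less; 48 pairs can be ranked at B3LYP/def2-SVP, and at B3LYP-D3(BJ)/def2-SVP the ranking is unchanged in 45, reversed in none and lost, as too close, in 3; this pair was itself counted.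

If the pair is a new one of this class, carry the difference at B3LYP/def2-SVP over unchanged; eight times out of ten the difference at B3LYP-D3(BJ)/def2-SVP lies within 0.5 kcal/mol of that; the lower member stays the lower in 45 of 48 pairs that can be ranked; for a single reaction energy the median shift is 2.1 kcal/mol, two times the difference's 0.3 kcal/mol or more; the 0.5 kcal/mol reflects how the differences scatter, not how accurate either level is.

This pair: a change of 0.2 kcal/mol in the difference, within the 0.5 kcal/mol that covers eight pairs in ten; at B3LYP/def2-SVP as at B3LYP-D3(BJ)/def2-SVP, the lower reaction energy belongs to the 4-pyridyl member.

How often such an estimate holds was counted on some computed cases of the class; for further cases it may hold less often.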